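A: Take this step: `[Pd+:2](<-[OH:3][B-:4](O)(O)[c:6]1ccc(F)cc1)([c:1]1ccccc1OCCn1nc(ccc1=O)N1C[C@H](C)NCC1)<-[P:5](C(C)C)(C(C)C)C(C)C>>[Pd:2](<-[P:5](C(C)C)(C(C)C)C(C)C)([c:6]1ccc(F)cc1)([c:1]1ccccc1OCCn1c(ccc(N2C[C@@H](NCC2)C)n1)=O)<-[OH:3][B:4](O)O`. Pd2-C6 forms and C6-B4 breaks.

B: What happens here is an aryl transfer from boron to palladium (a transmetalation). What does palladium carry at the start?

A: Let me name the source before we read the atoms. A neural network potential named OrbMol v2 gave both energies and geometries. On the drawing, Pd2 carries C1, a carbon of an aryl ring whose neighbouring ring carbon bears an ether chain. That chain runs through an ethylene link to a pyridazinone ring, and this ring carries a methylpiperazine. P5 belongs to triisopropylphosphine. O3 is a hydroxyl oxygen that gives both electrons to Pd2.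

B: And boron?

A: B4 bears O3, two further hydroxyl groups and C6, the ring carbon of a fluorophenyl group, with fluorine at the far end of that ring. This fluorophenyl group is the one that moves. At the start C6 is bound to B4 and already reaches the fourth site on Pd2. The drawing puts a plus on palladium and a minus on boron at the start, and neither charge at the end.

B: How far along is the transfer at the top?

A: Pd2-C6 comes to 2.16 Å at the top, against 2.32 Å at the outset and 2.03 Å at the finish. C6-B4 moves from 1.66 Å at the outset to 1.98 Å at the top. At the outset the angle Pd2-C6-B4 is 86°, at the top 78°.

B: Does O3 stay on the metal while boron lets go of the aryl group?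

A: Pd2-O3 passes from 2.12 Å at the outset to 2.16 Å at the top. At the outset B4-O3 is 1.58 Å, at the top 1.49 Å, at the finish 1.41 Å.

B: And what becomes of the phosphine and the arrangement around the metal?

A: Pd2-P5 moves from 2.28 Å through 2.33 Å at the top to 2.41 Å. At the top the four atoms on Pd2 pair off, C6 across from P5 and O3 across from C1.

B: What stands behind these figures?

A: The potential was fitted to ωB97M-V in def2-TZVPD.

B: What does the climb cost?

A: Gas-phase electronic energy is meant, measured from the starting form, where nothing else is named. The step has a barrier of 7.9 kcal/mol in electronic energy. The path was traced from one starting conformer. Thermal terms give 7.7 kcal/mol as the free energy of activation at 298 K (low modes treated after Grimme).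

B: And where does it end?

A: Counted from the start, the final form is 9.8 kcal/mol lower in electronic energy. The free energy of the step at 298 K comes to -10.2 kcal/mol. The reverse direction faces a barrier of 17.7 kcal/mol in electronic energy for the way back.

B: Does this cover the whole cycle?

A: Just this step of the cycle was calculated.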